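`O=[C:6]=[CH2:4].FC(F)[C:2]#[CH:3]`

Two new bonds have to be made, C4-C3 and C6-C2, on the way across `O=[C:6]=[CH2:4].FC(F)[C:2]#[CH:3]>>O=[C:6]1[CH2:4][CH:3]=[C:2]1C(F)F`. C4-C6, drawn double in `C=C=O`, drops to a single bond. C2-C3, drawn triple in `C#CC(F)F`, stands double in `O=C1CC=C1C(F)F`. No bond breaks outright.

C4 is the methylene carbon of the ketene, C6 its carbonyl carbon; C3 is the alkyne carbon bearing hydrogen, C2 the one bearing the difluoromethyl group. The step drawn here, read from left to right, is a [2+2] cycloaddition of a ketene with an alkyne to a cyclobutenone. The product holds a ring of four carbons, with the difluoromethyl group on the ring alkene carbon next to the carbonyl.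

How high is the pass between the two sides, and does that height stay a single number when the kind of energy or the level of theory changes?

For what comes next, unless the sentence names something else, read every energy as electronic energy at ωB97M-V/def2-TZVP on geometries from B3LYP-D3(BJ)/def2-SVP in the gas phase and every barrier as measured from the separated molecules. The step carries a 31.6 kcal/mol barrier in electronic energy above the separated molecules at ωB97M-V/def2-TZVP//B3LYP-D3(BJ)/def2-SVP in the gas phase.

What happens to that height once the vibrations count? With zero-point energy, the step carries a 33.1 kcal/mol barrier in electronic energy with zero-point energy above the separated molecules at ωB97M-V/def2-TZVP//B3LYP-D3(BJ)/def2-SVP in the gas phase.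

Where does enthalpy place it? The step then shows a 32.3 kcal/mol barrier in enthalpy above the separated molecules at ωB97M-V/def2-TZVP//B3LYP-D3(BJ)/def2-SVP in the gas phase. Going from electronic energy to enthalpy at B3LYP-D3(BJ)/def2-SVP in the gas phase moves the barrier, counted from the separated molecules, by 0.7 kcal/mol: the two values count as about the same.

Free energy is next, with every vibration treated as harmonic. That treatment gives a 44.2 kcal/mol barrier in free energy (harmonic, 1 atm) above the separated molecules at ωB97M-V/def2-TZVP//B3LYP-D3(BJ)/def2-SVP in the gas phase. Going from electronic energy to free energy (harmonic, 1 atm) at B3LYP-D3(BJ)/def2-SVP in the gas phase raises the barrier, counted from the separated molecules, by 12.6 kcal/mol.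

The treatment of low modes after Grimme gives each vibration an entropy between that of a harmonic oscillator and that of a free rotor, closer to the rotor the softer the vibration, while zero-point energy and enthalpy stay harmonic. With that treatment the step carries a 44.7 kcal/mol barrier in free energy (low modes after Grimme, 1 atm) above the separated molecules at ωB97M-V/def2-TZVP//B3LYP-D3(BJ)/def2-SVP in the gas phase.

What does the standard state do? The harmonic treatment at the other standard state gives a 42.3 kcal/mol barrier in free energy (harmonic, 1 M) above the separated molecules at ωB97M-V/def2-TZVP//B3LYP-D3(BJ)/def2-SVP in the gas phase. The treatment after Grimme at that standard state gives a 42.8 kcal/mol barrier in free energy (low modes after Grimme, 1 M) above the separated molecules at ωB97M-V/def2-TZVP//B3LYP-D3(BJ)/def2-SVP in the gas phase.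

What do other levels give on the same geometries? On the geometries optimised at B3LYP-D3(BJ)/def2-SVP, the saddle point's and those of the minima on both sides, the barrier in electronic energy above the separated molecules in the gas phase comes to 24.3 kcal/mol at B3LYP-D3(BJ)/def2-SVP, 27.0 kcal/mol at B3LYP/6-31G(d), 31.8 kcal/mol at M06-2X/6-311+G(d,p), 29.2 kcal/mol at M06-2X/6-31G(d) and 31.6 kcal/mol at ωB97M-V/def2-TZVP. With B3LYP-D3(BJ)/def2-SVP as the reference, B3LYP/6-31G(d)//B3LYP-D3(BJ)/def2-SVP gives a barrier, counted from the separated molecules, that is 2.7 kcal/mol higher, in electronic energy in the gas phase. With B3LYP-D3(BJ)/def2-SVP as the reference, M06-2X/6-31G(d)//B3LYP-D3(BJ)/def2-SVP gives a barrier, counted from the separated molecules, that is 4.9 kcal/mol higher, in electronic energy in the gas phase. With B3LYP-D3(BJ)/def2-SVP as the reference, M06-2X/6-311+G(d,p)//B3LYP-D3(BJ)/def2-SVP gives a barrier, counted from the separated molecules, that is 7.5 kcal/mol higher, in electronic energy in the gas phase.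

Where does the step lead? The step shows a -39.5 kcal/mol reaction energy in electronic energy between the minima at the two ends of the path at B3LYP-D3(BJ)/def2-SVP in the gas phase. The calculation gives a -37.9 kcal/mol reaction energy in electronic energy between the minima at the two ends of the path at ωB97M-V/def2-TZVP//B3LYP-D3(BJ)/def2-SVP in the gas phase.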